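Which bonds have to be made and broken when this allylsilane reacts: `C[SiH:4](C)[CH2:9]/[CH:6]=[CH:5]/c1ccc([N+](=O)[O-])cc1>>C[SiH:4](C)[C@@H:5](c1ccc([N+](=O)[O-])cc1)[CH:6]=[CH2:9]`?

The bond to make is Si4-C5, and the bond to break is Si4-C9. As drawn, from left to right, this step is a 1,3-silyl shift of an allylsilane.

Read the reactant from the silicon end. Si4 carries two methyl groups, one hydrogen and the methylene carbon C9. C9 is bonded to C6, and C6 is joined to C5 by the drawn double bond. That double bond is drawn trans, with C9 on one end and the aromatic ring on the other. C5 bears one hydrogen and that six-membered ring of carbon atoms. The ring carries a nitro group on the carbon opposite the one bonded to C5. The nitro group is drawn with a positive nitrogen and a negative oxygen, and the molecule as a whole has no net charge.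

C9, C6 and C5 make up a three-carbon chain, and silicon is bonded to one end of it in the reactant. Two bonds inside that chain change as well: C9-C6 rises to a double bond, and C6-C5 drops to a single bond. The two methyl groups and the hydrogen stay on silicon, and the aromatic ring stays on C5. Each chain carbon keeps its hydrogens: two on C9, one on C6, one on C5.

In the product, C5 bears the silicon atom as a new substituent and is a stereocentre, drawn as one configuration. C9 is a terminal methylene end of a new vinyl group.

Geometries from B3LYP-D3(BJ)/def2-SVP; on them electronic energies in the gas phase, barriers from the reactant at its lowest located minimum. At B3LYP-D3(BJ)/def2-SVP this step's barrier is 45.6 kcal/mol, at B3LYP-D3(BJ)/def2-TZVP 44.5 kcal/mol: a move by -1.1 kcal/mol. That move has a median of -1.3 kcal/mol in its class (138 steps computed alike) and runs from -1.6 kcal/mol to -0.9 kcal/mol in eight of ten: this step lies inside that span. In eight of ten or more of these steps the class's median, added to the barrier at B3LYP-D3(BJ)/def2-SVP, gave the barrier at B3LYP-D3(BJ)/def2-TZVP to within 0.4 kcal/mol: on a next step of the class computed alike allow for that much. For this step the sum is 44.3 kcal/mol and the barrier at B3LYP-D3(BJ)/def2-TZVP 44.5 kcal/mol: 0.2 kcal/mol apart, within the allowance; taken as it is, the barrier at B3LYP-D3(BJ)/def2-SVP misses that at B3LYP-D3(BJ)/def2-TZVP by 1.1 kcal/mol; this step is itself among the 138 steps counted.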